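The bonds to make in `C[C:7]#[N+:8][CH2-:1].CCC/[CH:3]=[CH:4]/C>>CCC[C@@H:3]1[C:7](C)=[N:8][CH2:1][C@H:4]1C` are C7-C3 and C1-C4. C3-C4 drops to a single bond, and C7-N8 from a triple to a double bond. In `[CH2-:1][N+:8]#[C:7]C`, C7 carries a methyl group and C1 is a methylene end with the formal negative charge, while N8 has the formal positive charge. In `C/[CH:4]=[CH:3]/CCC`, C3 carries a propyl group and C4 a methyl group. The product `CCC[C@@H]1C(C)=NC[C@H]1C` is a five-membered ring with a carbon-nitrogen double bond in it. As drawn, from left to right, this step is a 1,3-dipolar cycloaddition of a nitrile ylide to an alkene.

Now the thing I keep mixing up: one saddle point, several barrier numbers, all correct. How high is this one? Above what is it counted, the two molecules apart or the complex they form once they meet? How far does the number move when the energy is recomputed on the same geometries with another functional or basis set? And what does a solvent continuum do to it?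

One convention to anchor everything: unless the sentence names something else, read every energy as electronic energy at ωB97M-V/def2-TZVP on geometries from B3LYP-D3(BJ)/def2-SVP in the gas phase and every barrier as measured from the separated molecules. The step then has an 8.9 kcal/mol barrier above the separated molecules, in electronic energy at ωB97M-V/def2-TZVP//B3LYP-D3(BJ)/def2-SVP in the gas phase.

The complex of the two partners is a second zero. The same saddle point carries a 12.8 kcal/mol barrier above the complex of the two partners, in electronic energy at ωB97M-V/def2-TZVP//B3LYP-D3(BJ)/def2-SVP in the gas phase. I also want the distance between the two zeros, and that comes on the geometries' own level. Counted from the complex of the two partners the barrier in electronic energy at B3LYP-D3(BJ)/def2-SVP in the gas phase is 4.7 kcal/mol higher than counted from the separated molecules. The depth of the complex is no sharp number here: in a double-zeta basis close partners borrow each other's basis functions, and that lowers both the complex and the transition state by a few kcal/mol against the separated molecules.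

Now the level of theory, with the structures held fixed. On the geometries optimised at B3LYP-D3(BJ)/def2-SVP, the saddle point's and those of the minima on both sides, the barrier in electronic energy above the separated molecules in the gas phase comes to 6.1 kcal/mol at B3LYP-D3(BJ)/def2-SVP, 5.2 kcal/mol at PBE0-D3(BJ)/def2-SVP, 8.8 kcal/mol at ωB97X-D/6-311+G(d,p), 9.9 kcal/mol at ωB97X-D/def2-TZVP and 8.9 kcal/mol at ωB97M-V/def2-TZVP. Next, set three of these against the geometries' own level, one at a time. From B3LYP-D3(BJ)/def2-SVP to PBE0-D3(BJ)/def2-SVP//B3LYP-D3(BJ)/def2-SVP the barrier, counted from the separated molecules, moves by 0.9 kcal/mol: the two values count as about the same; both barriers are in electronic energy in the gas phase. For the second comparison, from B3LYP-D3(BJ)/def2-SVP to ωB97X-D/6-311+G(d,p)//B3LYP-D3(BJ)/def2-SVP the barrier, counted from the separated molecules, rises by 2.7 kcal/mol; both barriers are in electronic energy in the gas phase. For the third, from B3LYP-D3(BJ)/def2-SVP to ωB97X-D/def2-TZVP//B3LYP-D3(BJ)/def2-SVP the barrier, counted from the separated molecules, rises by 3.8 kcal/mol; both barriers are in electronic energy in the gas phase.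

Solvent comes last, with three continuum settings to go through. The barrier, counted from the separated molecules, rises by 1.8 kcal/mol on the way from the gas phase into a conductor-like polarizable continuum model of acetonitrile, at B3LYP-D3(BJ)/def2-SVP, in electronic energy. With the other model of that solvent, the barrier, counted from the separated molecules, rises by 2.2 kcal/mol on the way from the gas phase into the SMD (solvation model based on density) continuum model of acetonitrile, at B3LYP-D3(BJ)/def2-SVP, in electronic energy. For the third setting, the barrier, counted from the separated molecules, rises by 1.7 kcal/mol on the way from the gas phase into the SMD (solvation model based on density) continuum model of toluene, at B3LYP-D3(BJ)/def2-SVP, in electronic energy.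

Where does the step lead once the ring has closed?

The step closes with a reaction energy that comes to -73.1 kcal/mol between the minima at the two ends of the path, in electronic energy at ωB97M-V/def2-TZVP//B3LYP-D3(BJ)/def2-SVP in the gas phase. The calculation also returns a reaction energy that comes to -65.0 kcal/mol between the minima at the two ends of the path, in electronic energy at B3LYP-D3(BJ)/def2-SVP in the gas phase.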